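`COCc1cccc([C:4]#[N+:2][S-:1])c1.C[CH:7]=[CH2:9]>>COCc1cccc([C:4]2=[N:2][S:1][C@H:7](C)[CH2:9]2)c1`

`COC(=O)Oc1cccc([C:4]#[N+:2][S-:1])c1.C[CH:7]=[CH2:9]>>COC(=O)Oc1cccc([C:4]2=[N:2][S:1][C@@H:7](C)[CH2:9]2)c1`

The two reactions shown share their class: either one, taken from left to right as drawn, is a 1,3-dipolar cycloaddition of a nitrile sulfide to an alkene.

Both the methoxymethyl member and the methoxycarbonyloxy member have the same alkene on the left-hand side, with its double bond between C7, which bears the methyl group, and the terminal C9. The other molecule on that side, in each member, has a benzene ring bearing the nitrile sulfide unit: C4 is triply bound to N2, and N2, with a formal positive charge, is bound to S1, with a formal negative charge. The right-hand side of each member is a single molecule. It contains a new five-membered ring made of one sulfur, one nitrogen and three carbon atoms. Two bonds form, C4-C9 and S1-C7, and they close the ring C4, N2, S1, C7, C9. C4-N2, triple on the left-hand side, is double on the right-hand side, and C9-C7 drops to a single bond. No link between two atoms is gone, and the formal charges on N2 and S1 are absent from the right-hand side. The one changed group is the substituent on the benzene ring. In the methoxymethyl member, a methylene carbon bearing a methoxy group is bound to the ring; in the methoxycarbonyloxy member, an oxygen bearing a carbonyl carbon with its methoxy group is bound there. This group stands neither on an atom whose bonds change nor next to one. On both sides of both members, its ring carbon is meta to the ring carbon that bears C4.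

Lower means more negative or less positive, and a lower member is named only where the two differ by more than 1.0 kcal/mol; the four numbers rest on the structures optimised at B3LYP-D3(BJ)/def2-SVP; gas phase and electronic energy are common to the four reaction energies; a reaction energy is, for both members, the difference between the separate, relaxed molecules of the two sides, left-hand side subtracted from right-hand side.

The methoxymethyl member has a reaction energy of -46.8 kcal/mol at M06-2X/def2-TZVP, the methoxycarbonyloxy member one of -47.9 kcal/mol: a difference of 1.1 kcal/mol, and the methoxycarbonyloxy member lies lower.

At ωB97M-V/def2-TZVP the methoxymethyl member shows a reaction energy of -52.7 kcal/mol, the methoxycarbonyloxy member one of -53.7 kcal/mol: too close to call, the difference being 1.0 kcal/mol.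

The difference, the methoxycarbonyloxy member's reaction energy less the methoxymethyl member's, is itself a reaction energy: that of a formal exchange, the methoxycarbonyloxy member's reaction run forwards and the methoxymethyl member's run backwards.

On going from M06-2X/def2-TZVP to ωB97M-V/def2-TZVP the reaction energy of the methoxymethyl member shifts by -5.9 kcal/mol, the one of the methoxycarbonyloxy member by -5.8 kcal/mol; with its sign, the difference is -1.1 kcal/mol before and -1.0 kcal/mol after the change, 0.1 kcal/mol apart.

Within the class (1,131 counted pairs from 621 reactions), a pair's difference changes by a median of 0.4 kcal/mol, against 6.0 kcal/mol for a reaction energy alone, both as sizes; in eight pairs out of ten the change is 0.8 kcal/mol or less; for the 890 pairs that can be ranked at M06-2X/def2-TZVP, the ranking at ωB97M-V/def2-TZVP is the same in 823, reversed in none and too close to call in 67; this pair was itself counted.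

In the case of one more pair from this class, the difference at M06-2X/def2-TZVP is kept as the estimate at ωB97M-V/def2-TZVP, with 0.8 kcal/mol either way covering eight cases out of ten; in 823 of the 890 ranked pairs the lower member stays the same; single reaction energies are shifted at least twice as much, 6.0 kcal/mol against 0.4 kcal/mol in the median; whether either level is right in itself, these counts do not say.

Carried over unchanged, this pair's difference would be off by 0.1 kcal/mol, within the 0.8 kcal/mol allowed; at M06-2X/def2-TZVP the lower reaction energy belongs to the methoxycarbonyloxy member; at ωB97M-V/def2-TZVP the call is too close.

How often such an estimate holds was counted on some computed cases of the class; for further cases it may hold less often.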